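The forecaster could see the structures and the list of bonds that change, and it could see no energy, no distance and no bond order. The reaction as drawn is `C[C:6](C)([OH:9])[C:8](=[O:10])[C:1](=O)[OH:2]>>C[C:6](C)=[C:8]([OH:10])[OH:9].O=[C:1]=[O:2]`. C1 is the carboxyl carbon, carrying O2 and its proton H2. C8 is the ketone carbon joined to it, with O10 doubly bonded. C6 stands on the other side of C8 and carries two methyl groups and the hydroxyl oxygen O9. Two bonds form, O10-H2 and C8-O9. Three break: O2-H2, C1-C8 and C6-O9. C1-O2 rises to a double bond, C6-C8 rises to a double bond and C8-O10 drops to a single bond. The drawn products are carbon dioxide and a fragment with both hydroxyl groups on C8.

What do these drawings leave open? Three things have to be known: the height of the climb, the distances at its top, and where that top stands between the two ends.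

The forecaster reasoned that the passage of the proton from O2 to O10 should cost comparatively little. It reasoned that the expensive part would be the shift of O9 from C6 over to C8 through a bridged arrangement. The forecaster argued that tying this shift to the loss of carbon dioxide would force a great deal of bonding to reorganise at once. The forecaster guessed a figure for the barrier from this reasoning. The forecaster pictured O9 roughly midway between its two carbons. It expected H2 to have moved partway from O2. The forecaster assumed that C1 would have partly departed. The forecaster judged that breaking and forming would be roughly balanced, and that the transition state would be central.

What does the calculation say, and in what terms? Energies are given in electronic energy at ωB97M-V/def2-TZVP//B3LYP-D3(BJ)/def2-SVP in the gas phase, unless something else is named, and a barrier is counted from the minimum at the reactant end of the path. Is there one climb, or a resting point on the way? The path has a single stage. The motion over the barrier comes with a single imaginary frequency of 224i cm-1. How high is the climb, and how much does the answer hang on the functional? Keeping the structures of the saddle point and of the minima on both sides as B3LYP-D3(BJ)/def2-SVP gave them, the barrier in electronic energy above the minimum at the reactant end of the path in the gas phase is 51.1 kcal/mol at B3LYP-D3(BJ)/def2-SVP, 54.6 kcal/mol at M06-2X/def2-TZVP and 52.3 kcal/mol at ωB97M-V/def2-TZVP. The blind forecast of 50.0 kcal/mol for the barrier in electronic energy above the minimum at the reactant end of the path at ωB97M-V/def2-TZVP//B3LYP-D3(BJ)/def2-SVP in the gas phase was 2.3 kcal/mol too low. The balance of the whole step comes to a -8.6 kcal/mol reaction energy in electronic energy between the minima at the two ends of the path at ωB97M-V/def2-TZVP//B3LYP-D3(BJ)/def2-SVP in the gas phase.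

Now the bridge at O9. The path closes with C8-O9 measuring 1.37 Å at the product end of the path, and the optimised structure has C8-O9 measuring 1.50 Å at the transition state. The forecast of 1.90 Å for C8-O9 was 0.40 Å too long.

What of the proton? The path opens with O2-H2 measuring 0.98 Å at the reactant end of the path and reaches O2-H2 measuring 1.60 Å at the transition state. The forecast of 1.15 Å for O2-H2 was 0.45 Å too short.

The other three forming and breaking bonds need the same scrutiny. On the side that O9 leaves, the path opens with C6-O9 measuring 1.43 Å at the reactant end of the path and reaches C6-O9 measuring 2.03 Å at the transition state. For the link to the carboxyl carbon, the two values are C1-C8 measuring 1.56 Å at the reactant end of the path and C1-C8 measuring 1.60 Å at the transition state. The new partner of the proton shows O10-H2 measuring 1.03 Å, set beside O10-H2 measuring 0.97 Å at the product end of the path.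

Distances give geometry; the terms for electrons need fixing next. By bond order is meant the Wiberg bond order in the IAO basis, by charge the IAO charge, at B3LYP-D3(BJ)/def2-SVP. What charges do the atoms of the proton shift carry? The oxygen giving up the proton has a charge of -0.44 e on O2 at the reactant end of the path and a charge of -0.53 e on O2 at the transition state. The oxygen taking it has a charge of -0.38 e on O10 at the reactant end of the path and a charge of -0.54 e on O10 at the transition state. The proton itself has a charge of 0.36 e on H2 at the reactant end of the path and a charge of 0.35 e on H2 at the transition state.

Which bond carries the motion over the barrier? C6-O9 makes up 84% of the stretching of the several forming and breaking bonds in the imaginary mode, and O2-H2 makes up 8% of the stretching of the several forming and breaking bonds in the imaginary mode.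

The bond orders come next. The bonds whose order shifts stand at C1-O2 with a bond order of 1.48 at the transition state, C6-C8 with a bond order of 1.00 and C8-O10 with a bond order of 1.11. The bond order of C1-C8 at the transition state, 0.81, is larger than that of C6-O9, 0.31.

How far has each bond travelled from one end to the other? O2-H2 stands at 79% of its change in bond order at the transition state, and O10-H2 stands at 80% of its change in bond order. Along the path O10-H2 and O2-H2 change together. C8-O9 stands at 76% of its change in bond order at the transition state, and C6-O9 stands at 74% of its change in bond order. C8-O9 and C6-O9 are about equally far along at the transition state. C1-C8 stands at 9% of its change in bond order at the transition state, and along the path C1-C8 lags behind O2-H2. The several forming and breaking bonds have made 64% of their change in bond order on average at the transition state, with a synchronicity of 0.79 at the transition state.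

Where does that place the top of the climb? The blind forecast that the transition state would be central does not hold: the transition state is late.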